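`C#C[C@H:3]1[CH:2]=[CH:9][CH2:4]1`

An ethynyl group sits on C3, one of the reacting atoms of the step `C#C[C@H:3]1[CH:2]=[CH:9][CH2:4]1>>C#C/[CH:3]=[CH:2]\[CH:9]=[CH2:4]`. The step drawn here, read from left to right, is an electrocyclic ring opening of a cyclobutene. The ring of the reactant has four members, running C3, C2, C9 and C4 and closing back on C3. Its double bond lies between C2 and C9, and each of these two carbons bears one hydrogen. C4 is a methylene carbon, bonded to C9 and to C3. C3 is the stereocentre of the ring: it bears one hydrogen and the ethynyl group, and it is bonded to C2 and to C4. The ethynyl group is the one substituent on the ring, attached directly to a saturated ring carbon at one end of the bond that is to break, with the methylene carbon C4 at the other end. Four bonds change between the labelled atoms. C3-C4 breaks, and this opens the ring. C3-C2 rises to a double bond. C9-C4 rises to a double bond. C2-C9 drops to a single bond. The triple bond of the ethynyl group is drawn the same on both sides of the arrow, and every carbon keeps the hydrogens it has in the reactant, so the step is an isomerisation. The product is an open chain in which C4 is a terminal methylene end, and C3, no longer a stereocentre, carries the ethynyl group on a double bond drawn cis, with C9 on the neighbouring C2. Counted from the reactant at its lowest located minimum: electronic energies, gas phase, geometries from B3LYP-D3(BJ)/def2-SVP throughout. +0.5 kcal/mol: by so much this step's barrier moves from M06-2X/def2-TZVP, 38.9 kcal/mol, to ωB97M-V/def2-TZVP, 39.4 kcal/mol. For that change the class's median is +0.3 kcal/mol over 208 steps computed alike; eight of ten lie between 0.0 kcal/mol and +0.9 kcal/mol; this step lies inside that span. A small median move, +0.3 kcal/mol: on a next step of this class computed alike allow for 0.6 kcal/mol around the barrier at M06-2X/def2-TZVP with the median added: so near the sum came to the barrier at ωB97M-V/def2-TZVP in eight of ten or more of these steps. On this step itself 38.9 kcal/mol with the median added gives 39.2 kcal/mol, 0.2 kcal/mol from the 39.4 kcal/mol at ωB97M-V/def2-TZVP: within that allowance.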